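Which bonds have to be made and broken when the open-chain ketene on the left of `C/[CH:7]=[CH:6]/[CH:3]=[CH:1]\[C:4](C1CC1)=[C:8]=O>>C[C@@H:7]1[CH:6]=[CH:3][CH:1]=[C:4](C2CC2)[C:8]1=O` becomes the cyclic ketone on the right, and what sits at the atoms involved?

The step drawn here, read from left to right, is a six-electron ring closure of a dienylketene to a cyclohexa-2,4-dienone.

The bond to be made is C8-C7. It joins the central carbon of the ketene unit to the terminal alkene carbon of the chain, and it closes the ring. C8-C4 drops to a single bond. C1-C3 drops to a single bond, and C6-C7 drops to a single bond. C4-C1 rises to a double bond, and C3-C6 rises to a double bond.

The molecule on the left is an open chain apart from its cyclopropyl group: the ketene unit at C4 and C8 continues through C1, C3 and C6 to C7. As drawn, the double bond C1-C3 is cis, with C4 and C6 on the same side, and the double bond C6-C7 is trans. The molecule on the right is a cyclic ketone with six carbons in its ring. C8 is its carbonyl carbon. A methyl group sits at C7, which is a stereocentre in the product, drawn as one configuration. A cyclopropyl group sits at C4.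

For both reaction energies the reactant side's energy is taken off the product side's: a difference between the reactant and the product, each at its lowest located minimum; the class is one in which one molecule becomes another; the geometries, the harmonic frequencies and the energies all come from one level, B3LYP-D3(BJ)/def2-SVP in the gas phase; free energies are for ideal gases at 298.15 K, each species at 1 atm. The correction of this step is +3.6 kcal/mol: its reaction energy is -27.6 kcal/mol in electronic energy and -24.0 kcal/mol in free energy. Of this correction +0.9 kcal/mol is zero-point energy and thermal enthalpy and +2.7 kcal/mol the entropy term. For the 14,077 computed steps of whatever class in which one molecule becomes another, the largest with 26 non-hydrogen atoms, the middle one of the corrections is 0.0 kcal/mol; four in five stay between -1.7 kcal/mol and +2.8 kcal/mol; for a step whose class is not counted, that gives: the electronic reaction energy as it stands, margin 2.8 kcal/mol. In this class by itself 127 steps are counted: a median correction of +3.4 kcal/mol, with four in five from +2.6 kcal/mol to +4.3 kcal/mol; this step's own correction lies inside that range. The reaction energy in free energy of a further step of this class is estimated by its electronic reaction energy plus 3.4 kcal/mol, the margin being 0.9 kcal/mol, that range's farthest reach from its median; the margins told here describe the correction's spread, not the reaction energy's accuracy. Here the rule by the count of molecules leaves -27.6 kcal/mol as it stands, and the calculation gives -24.0 kcal/mol: a gap of 3.6 kcal/mol, outside that rule's margin of 2.8 kcal/mol. By the class's rule the estimate is -27.6 kcal/mol plus 3.4 kcal/mol, or -24.2 kcal/mol: a gap of 0.2 kcal/mol to the computed -24.0 kcal/mol, inside that rule's margin of 0.9 kcal/mol; of the two the class's rule lands nearer.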